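Question: in the step `C[B:8](C)[CH2:6][C:9](c1cccc([N+](=O)[O-])c1)=[O:2]>>C[B:8](C)[O:2][C:9](c1cccc([N+](=O)[O-])c1)=[CH2:6]`, which bonds between the labelled atoms change, and what does each reacting atom carry on either side?

B8-O2 has to be made and B8-C6 has to be broken. The step drawn here, read from left to right, is a 1,3-shift of boron from carbon to oxygen in an alpha-boryl ketone.

The reactant is a ketone. Its carbonyl carbon C9 carries three things: the double bond to O2, a single bond to C6, and a benzene ring. That ring bears a nitro group meta to C9, and the nitro group is drawn with a formal positive charge on nitrogen and a formal negative charge on one of its oxygens, which leaves the molecule neutral overall. C6 is a methylene carbon with two hydrogens, a bond to C9 and a bond to B8. B8 is three-coordinate, with two methyl groups and C6 as its substituents. O2 is the terminal oxygen of the carbonyl group and is bonded to C9 alone. B8 and O2 are the two ends of the chain B8, C6, C9, O2, and every change of the step lies along that chain. C6-C9 rises to a double bond and C9-O2 drops to a single bond. In the product, B8 carries O2 in place of C6 beside its two methyl groups, O2 links B8 to C9, and C6 is a terminal methylene carbon doubly bonded to C9. C9 keeps the benzene ring with its nitro group.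

On geometries from B3LYP-D3(BJ)/def2-SVP throughout: electronic energies in the gas phase, with barriers from the reactant at its lowest located minimum. From B3LYP/def2-SVP to B3LYP-D3(BJ)/def2-SVP this step's barrier goes from 9.6 kcal/mol to 10.8 kcal/mol: by +1.2 kcal/mol. Among the 50 steps of its class computed alike the median move is +0.7 kcal/mol; between 0.0 kcal/mol and +1.4 kcal/mol lie eight of ten: this step lies inside that span. For a next step of this class computed alike: add the class's median to the barrier at B3LYP/def2-SVP and allow for 0.7 kcal/mol: in eight of ten or more of these steps the sum lay that near the barrier at B3LYP-D3(BJ)/def2-SVP. For this step too the sum came within the allowance: 10.3 kcal/mol, 0.5 kcal/mol from its barrier at B3LYP-D3(BJ)/def2-SVP; without the median added the miss is 1.2 kcal/mol; this step is itself among the 50 steps counted.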